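I look at the drawing before anything else: `CC(=O)c1ccc([C@H:9]([CH:7]=[CH2:8])[O:2][C:5]#[N:4])cc1>>CC(=O)c1ccc(/[CH:9]=[CH:7]/[CH2:8][N:4]=[C:5]=[O:2])cc1`. C9 carries one hydrogen, the benzene ring with its para acetyl group, the vinyl unit of C7 and C8, and O2. O2 is joined to C5, and C5 is triple-bonded to N4. C8 is the terminal methylene end. So the nitrogen end of the cyanate group has to reach that methylene end.

Now the bonds, one by one. N4-C8 forms. O2-C9 breaks. C5-O2 rises to a double bond. C9-C7 rises to a double bond. C7-C8 drops to a single bond. N4-C5 drops to a double bond. I commit to one ring: N4, C5, O2, C9, C7 and C8 make a ring of six atoms at the transition state. The step drawn here, read from left to right, is a [3,3]-sigmatropic rearrangement of an allylic cyanate or thiocyanate to an isocyanate or isothiocyanate.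

How high should the climb be? The forecaster reasoned that the benzylic carbon-oxygen bond should loosen readily. It expected the para acetyl group to blunt that help only slightly. The forecaster thought the forming double bond would already enjoy part of its conjugation with the ring at the transition state. It reasoned that both features would push an already low intrinsic barrier down further.

And the overall energy? The forecaster argued that turning a cyanate into an isocyanate should be worth a large amount. It expected the conjugation gained in the product to add further. It mistakenly assumed the changed substitution of the alkene would offset part of that, though going from a monosubstituted to a disubstituted alkene is in fact stabilising.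

Now I need a number. Unless something else is named, barriers are counted from the reactant at its lowest located minimum and given in electronic energy, in the gas phase, at ωB97M-V/def2-TZVP//B3LYP-D3(BJ)/def2-SVP. For this saddle point the calculation gives a barrier that comes to 15.2 kcal/mol in electronic energy above the reactant at its lowest located minimum at ωB97M-V/def2-TZVP//B3LYP-D3(BJ)/def2-SVP in the gas phase. On the climb, the blind forecast of 21.0 kcal/mol for the barrier in electronic energy above the reactant at its lowest located minimum at ωB97M-V/def2-TZVP//B3LYP-D3(BJ)/def2-SVP in the gas phase came out 5.8 kcal/mol too high.

I keep the same structures and change the level. With the saddle point and the minima on both sides kept as optimised at B3LYP-D3(BJ)/def2-SVP, the barrier in electronic energy above the reactant at its lowest located minimum in the gas phase comes to 9.7 kcal/mol at B3LYP-D3(BJ)/def2-SVP, 17.0 kcal/mol at M06-2X/def2-TZVP, 16.9 kcal/mol at ωB97X-D/def2-SVP, 14.4 kcal/mol at ωB97X-D/def2-TZVP and 15.2 kcal/mol at ωB97M-V/def2-TZVP. Next I set each one against the level of the geometries. From B3LYP-D3(BJ)/def2-SVP to M06-2X/def2-TZVP//B3LYP-D3(BJ)/def2-SVP the barrier, counted from the reactant at its lowest located minimum, rises by 7.3 kcal/mol; both barriers are in electronic energy in the gas phase. From B3LYP-D3(BJ)/def2-SVP to ωB97X-D/def2-SVP//B3LYP-D3(BJ)/def2-SVP the barrier, counted from the reactant at its lowest located minimum, rises by 7.2 kcal/mol; both barriers are in electronic energy in the gas phase. From B3LYP-D3(BJ)/def2-SVP to ωB97X-D/def2-TZVP//B3LYP-D3(BJ)/def2-SVP the barrier, counted from the reactant at its lowest located minimum, rises by 4.7 kcal/mol; both barriers are in electronic energy in the gas phase.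

I turn to the continuum models last, one solvent at a time. The barrier, counted from the reactant at its lowest located minimum, falls by 1.6 kcal/mol on the way from the gas phase into a conductor-like polarizable continuum model of toluene, at B3LYP-D3(BJ)/def2-SVP, in electronic energy. The barrier, counted from the reactant at its lowest located minimum, falls by 2.1 kcal/mol on the way from the gas phase into the SMD (solvation model based on density) continuum model of toluene, at B3LYP-D3(BJ)/def2-SVP, in electronic energy. The second solvent comes next. The barrier, counted from the reactant at its lowest located minimum, falls by 3.2 kcal/mol on the way from the gas phase into a conductor-like polarizable continuum model of acetonitrile, at B3LYP-D3(BJ)/def2-SVP, in electronic energy. The barrier, counted from the reactant at its lowest located minimum, falls by 4.0 kcal/mol on the way from the gas phase into the SMD (solvation model based on density) continuum model of acetonitrile, at B3LYP-D3(BJ)/def2-SVP, in electronic energy.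

Where does the step lead? The path ends with a -35.0 kcal/mol reaction energy in electronic energy between the minima at the two ends of the path at B3LYP-D3(BJ)/def2-SVP in the gas phase. The calculation also gives a -28.8 kcal/mol reaction energy in electronic energy between the minima at the two ends of the path at ωB97M-V/def2-TZVP//B3LYP-D3(BJ)/def2-SVP in the gas phase. I add a -29.1 kcal/mol reaction energy in electronic energy between the reactant and the product, each at its lowest located minimum at ωB97M-V/def2-TZVP//B3LYP-D3(BJ)/def2-SVP in the gas phase. The blind forecast of -25.0 kcal/mol for the reaction energy in electronic energy between the reactant and the product, each at its lowest located minimum at ωB97M-V/def2-TZVP//B3LYP-D3(BJ)/def2-SVP in the gas phase came out 4.1 kcal/mol too high.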